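Let us begin with what the forecaster could see: the two structures, the bonds that change, the level, the medium and the question, and no number of the calculation. We write the step on the board: `C/[N+:1]([CH2-:5])=[CH:8]/C#N.CC(=O)N[CH:6]=[CH2:3]>>CC(=O)N[C@H:6]1[C@H:8](C#N)[N:1](C)[CH2:5][CH2:3]1`. As drawn, from left to right, this step is a 1,3-dipolar cycloaddition of an azomethine ylide to an alkene. Partner A is `[CH2-:5]/[N+:1](C)=[CH:8]\C#N`, which bears N1, C5 and C8, and partner B is `[CH2:3]=[CH:6]NC(C)=O`, which bears C3 and C6.

In partner A, N1 carries a methyl group and stands between C5, a bare methylene end, and C8, which bears the cyano group. In partner B, C6 bears the acetamido nitrogen and C3 is the bare terminal carbon. The new bonds are C8-C6 and C5-C3. The product on the right holds a five-membered ring with one nitrogen in it.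

Now we follow the forecaster's reasoning from those drawings. The forecaster reasoned that the cyano group would make partner A the electron-poorer partner. It reasoned that the amide nitrogen would push density into the double bond of partner B and concentrate it on C3. The forecaster concluded that the strongest contact should involve C3 and partner A. It expected C5-C3 to be the shorter forming bond at the saddle point. The forecaster judged that C8-C6 should be appreciably longer because C6 would be the less nucleophilic carbon of partner B. The forecaster thought the cyano group would leave partner A less reactive than a bare ylide. It judged that the pairing with a push-type alkene should still be well matched, so the barrier above the complex should be kept down. With both bonds still long, the transition state should sit early on the path.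

Now we turn to the calculation. Along the path the bonds change in one stage. One convention goes on the board before any energy: barriers are counted from the complex of the two partners; unless something else is named they are given in electronic energy, in the gas phase, at ωB97M-V/def2-TZVP//B3LYP-D3(BJ)/def2-SVP. This step's numbers are for its endo transition state. The climb to the saddle point comes out as a barrier in electronic energy above the complex of the two partners at ωB97M-V/def2-TZVP//B3LYP-D3(BJ)/def2-SVP in the gas phase that comes to 13.7 kcal/mol. The blind forecast of 12.0 kcal/mol for the barrier in electronic energy above the complex of the two partners at ωB97M-V/def2-TZVP//B3LYP-D3(BJ)/def2-SVP in the gas phase came out 1.7 kcal/mol too low, which counts as a hit. For the step as a whole, we write down a reaction energy in electronic energy between the minima at the two ends of the path at ωB97M-V/def2-TZVP//B3LYP-D3(BJ)/def2-SVP in the gas phase that comes to -52.2 kcal/mol.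

What does each partner pay to reach its shape at the saddle point? The electronic distortion energy of partner A at B3LYP-D3(BJ)/def2-SVP in the gas phase, 9.7 kcal/mol, and that of partner B, 9.3 kcal/mol, are about the same. Set beside these stands an electronic interaction energy of -20.5 kcal/mol between the two distorted partners at the transition state at B3LYP-D3(BJ)/def2-SVP in the gas phase.

Next we look at the geometry of the forming ring. The optimised saddle point has C8-C6 measuring 2.63 Å at the transition state. The forecast of 2.55 Å for C8-C6 came out 0.08 Å too short, which counts as a hit. The same structure has C5-C3 measuring 2.18 Å. The forecast of 2.22 Å for C5-C3 came out 0.04 Å too long, which counts as a hit. For scale, the ring on the right carries C8-C6 measuring 1.56 Å at the product end of the path and C5-C3 measuring 1.53 Å.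

Lengths alone leave us one question: how far have the bonds come? We write a second convention on the board: by bond order is meant the Wiberg bond order in the IAO basis, by charge the IAO charge, at B3LYP-D3(BJ)/def2-SVP. The saddle point shows a bond order of 0.20 for C8-C6 at the transition state and a bond order of 0.39 for C5-C3. Two drawn bonds of the partners carry a bond order of 1.53 for C6-C3 and a bond order of 1.34 for C5-N1. Measured along the way to the product, C8-C6 has covered 22% of the way to its product bond order, and C5-C3 has covered 38% of the way to its product bond order. The two forming bonds have made 30% of their change in bond order on average. As to where the saddle point sits on the path, the blind forecast that the transition state would be early holds: the saddle point is early.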